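`[CH2:2]=[CH2:3].[H]/N=[C:8](/N)[O:7]C(N)=O`

What barrier does this step have in two kinds of calculation, and what should I allow for on a next step of its class?

Start with the drawing, which puts three groups on C8: an imine nitrogen bearing hydrogen, an amino group and O7, and beyond O7 stands a carbonyl carbon carrying a second amino group: `[CH2:2]=[CH2:3].[H]/N=[C:8](/N)[O:7]C(N)=O>>[H]/N=[C:8](/N)[CH2:2][CH2:3][O:7]C(N)=O`. In this step a carbon-carbon bond forms, a carbon-oxygen bond forms, a carbon-oxygen bond breaks and a carbon-carbon double bond becomes a single bond; the steps of its class, steps that start from two molecules, taken from a public data set and computed anew, all share this pattern of bonds between the same elements. The class takes in which changing bonds share an atom and leaves out all else in a structure; in size the members go up to 10 non-hydrogen atoms.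

Now take the step slowly, one molecule and one bond at a time. The partner of the larger molecule is ethene, whose two methylene carbons, C2 and C3, bear only hydrogen beside their double bond. Neither molecule carries a formal charge as drawn. On the side of the larger molecule, C8-O7 breaks. Across the two molecules, C2-C8 forms and C3-O7 forms, which gives each ethene carbon one new partner. C3-C2 drops to a single bond. At the saddle point, C2, C3, O7 and C8 make up a ring of four reacting atoms. In the product, C8 bears C2 where it bore O7, O7 bears C3 on the side away from its carbonyl carbon, and two methylene carbons now stand between the atoms that were once bonded.

Both barriers are electronic energies in the gas phase, counted from the separated molecules, on geometries from B3LYP-D3(BJ)/def2-SVP. +7.1 kcal/mol: by so much this step's barrier moves from B3LYP-D3(BJ)/def2-SVP, 58.4 kcal/mol, to ωB97M-V/def2-TZVP, 65.5 kcal/mol. Among the 179 steps of its class computed alike the median move is +5.3 kcal/mol; between +2.7 kcal/mol and +9.2 kcal/mol lie eight of ten: this step lies inside that span. The barrier at B3LYP-D3(BJ)/def2-SVP with the class's median added came within 3.9 kcal/mol of the barrier at ωB97M-V/def2-TZVP in eight of ten or more of these steps: allow for as much on a next step of the class. If nothing is added, this step's barrier at B3LYP-D3(BJ)/def2-SVP is 7.1 kcal/mol off the one at ωB97M-V/def2-TZVP; once the median is added the distance is 1.8 kcal/mol (the sum: 63.7 kcal/mol): within the allowance. This step belongs to the 179 steps counted.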